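How high is the barrier of the step `S(c1ccc(Cl)cc1)C[C@H](COc1ccc(Cc2ccccc2)cc1)[OH:5].n1(C)c[n+:3]([C:8](C)=O)cc1.C(C)(C([O-:4])=O)C>>c1c(OC[C@H]([O:5][C:8](C)=O)CSc2ccc(Cl)cc2)ccc(Cc2ccccc2)c1.O=C([OH:4])C(C)C.[n:3]1ccn(C)c1`, and how long are O5-C8 and C8-N3 at its transition state?

The forecaster pictured the reactants in the gas phase as a tightly bound ion pair. It expected the charges to stay close and to be progressively neutralised, and it thought that this neutralisation would help the step. The forecaster judged the acetyl methylimidazolium to be a very strong electrophile with an excellent neutral leaving group. The isobutyrate was thought to be an unusually strong base in the gas phase. The forecaster concluded that these two features should keep the barrier down. Three costs should push against them: the hindered secondary alcohol, the reorganisation of the ion pair that O5 would need in order to reach C8, and the loss of amide-like character at C8. The forecaster reasoned that so good a leaving group should leave C8-N3 clearly stretched at the transition state. It expected O5-C8 to remain longer than a finished single bond. The forecaster expected that bond to be formed to a large degree, since C8 would have to pyramidalise substantially before the ring could leave.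

What happens here is an acyl transfer from an acyl imidazolium ion to an alcohol, with a carboxylate taking the proton. The substrate carries the hydroxyl group with O5 and H5. In the acetyl methylimidazolium the acetyl carbon C8 sits on the ring nitrogen N3, and the ring bears the formal positive charge. The isobutyrate bears the formal negative charge on O4. The bonds O5-C8 and H5-O4 form, and C8-N3 and O5-H5 break. On the right stand `c1(Cc2ccc(cc2)OC[C@@H](CSc2ccc(Cl)cc2)OC(=O)C)ccccc1`, isobutyric acid and neutral methylimidazole, and none of the three bears a formal charge.

A neural network potential named OrbMol v2 supplied both energies and geometries. The potential mimics ωB97M-V/def2-TZVPD. A small network taught on like steps at the potential's target DFT level adjusted the electronic energies and left the geometries unchanged. Barriers count from the reactant-side minimum, as gas-phase electronic energy; at the reactant end the molecules lie together as a single complex. For this step the calculation arrives at an activation barrier of 7.7 kcal/mol. The blind guess of 13.0 kcal/mol for the barrier proved 5.3 kcal/mol too high. The energy of the whole step is a -21.2 kcal/mol reaction energy, between the two end minima, with the products together as one complex. The barrier counts from one arrangement and conformer of the partners, and a lower one is not ruled out.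

Now the bonds, beginning with the one that joins the acyl group to the alcohol oxygen. The optimised transition state has O5-C8 measuring 2.03 Å. The guess of 1.72 Å for O5-C8 came out 0.31 Å too short. Next comes an O5-C8 distance of 1.34 Å at the path's end.

The proton H5 is the second topic. The reactants show O5-H5 of length 1.01 Å in the path's first minimum. The saddle point shows O5-H5 measuring 1.36 Å in the transition structure and an H5-O4 distance of 1.10 Å in the transition state. The products show an H5-O4 length of 0.99 Å in the path's last minimum.

How far have these bonds changed at the saddle point? GFN2-xTB gave the bond orders, of Wiberg's kind. The two bonds to H5 have an O5-H5 bond order of 0.24 at the saddle and an H5-O4 bond order of 0.59. The two bonds at C8 have an O5-C8 bond order of 0.28 and a C8-N3 bond order of 0.84.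

Last comes the bond to the leaving ring. C8-N3 breaks in this step. The reactants show C8-N3 measuring 1.46 Å at the reactant end, and the saddle point has C8-N3 of length 1.51 Å at the saddle point. The forecast of 1.62 Å for C8-N3 proved 0.11 Å too long. Zero-point energy is left out of the electronic energies, while a hydrogen moves in this step. A hydrogen bond that is not drawn joins the former H5 to a carbonyl oxygen at the end. At the end of this path the imidazole has left the carbon; a shallow tetrahedral adduct on the way is not ruled out at the reference level.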